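Here is the step on our board: `O=[C:3]1[CH2:9][C@@:8](c2ccco2)(C(F)(F)F)[O:6]1>>O=[C:3]=[CH2:9].FC(F)(F)[C:8](c1ccco1)=[O:6]`. The forecaster thought at once of the four-membered lactone ring and expected it to split into a ketene and a trifluoromethyl furyl ketone. As drawn, from left to right, this step is a [2+2] cycloreversion of a beta-lactone to a ketene and a carbonyl compound.

Let us read the ring off the labels before anything else. C3 carries the exocyclic oxygen, C9 is the methylene next to it, C8 bears the furyl ring and the trifluoromethyl group, and O6 closes the ring back to C3. Two ring bonds break, C9-C8 and O6-C3. In the drawn fragments C9-C3 and C8-O6 are double bonds.

We stay with the forecaster's reasoning for a while, with no numbers on the board yet. The forecaster asked itself which ring bond would stretch more. It reasoned that a heterolytic break of C9-C8 should leave negative character on C9, and that the carbonyl at C3 should stabilise this as an enolate-like fragment. Positive character would then sit on C8. The furyl ring should donate well into that developing cationic centre, while the trifluoromethyl group should oppose it strongly. The forecaster concluded that C9-C8 would stretch the most, and it expected O6-C3 to stay fairly intact.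

Then the energy. The forecaster judged the step endothermic, since two strong sigma bonds would be traded for a cumulated ketene and a ketone destabilised by its trifluoromethyl group. The ketene should be a high-energy species, so the forecaster inferred that the barrier would have to pay for that. It expected the transition state to go with the endothermicity and lie late along the path, with the ring already largely open.

Now we turn to the calculation and take the geometry bond by bond, beginning with the carbon-carbon bond of the ring. The optimised structures have C9-C8 measuring 1.55 Å at the reactant end of the path and C9-C8 measuring 2.41 Å at the transition state. The forecast of 2.20 Å for C9-C8 is 0.21 Å shorter than the calculated value.

The second breaking bond joins the ring oxygen to the carbonyl carbon. Here the calculation has O6-C3 measuring 1.38 Å at the reactant end of the path and O6-C3 measuring 1.65 Å at the transition state. The forecast of 1.70 Å for O6-C3 is 0.05 Å longer than the calculated value and counts as a hit.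

Lengths alone leave us short of a description of the electrons, so we fix our terms for the next stretch of the board: the bond orders are of Wiberg's kind, in the IAO basis and the charges are IAO charges, at B3LYP-D3(BJ)/def2-SVP. Take the charges on the two carbons of the breaking carbon-carbon bond, one atom at a time. The methylene carbon appears as C9 with a charge of -0.33 e at the reactant end of the path and C9 with a charge of -0.43 e at the transition state. Its partner in that bond appears as C8 with a charge of 0.18 e at the reactant end of the path and C8 with a charge of 0.25 e at the transition state.

Next we write the bond orders beside each other. The two breaking bonds stand at a C9-C8 bond order of 0.28 and an O6-C3 bond order of 0.56. Inside the two fragments we find a C9-C3 bond order of 1.36 and a C8-O6 bond order of 1.24.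

How far has each breaking bond come? C9-C8 has covered 72% of the way to its product bond order, and O6-C3 has covered 44% of the way to its product bond order. The two breaking bonds have made 58% of their change in bond order on average, and the calculation gives a synchronicity of 0.77 at the transition state. The blind forecast that the transition state would be late does not hold: the transition state is central. As for the shape of the whole profile, the path has a single stage.

That leaves the energies, and we need their convention on the board first: unless something else is named, an energy here is an electronic energy at ωB97X-D/def2-TZVP on geometries from B3LYP-D3(BJ)/def2-SVP in the gas phase, and a barrier is counted from the minimum at the reactant end of the path. The balance of the whole step is a reaction energy of 25.4 kcal/mol in electronic energy between the minima at the two ends of the path at ωB97X-D/def2-TZVP//B3LYP-D3(BJ)/def2-SVP in the gas phase. The climb comes out as a 58.3 kcal/mol barrier in electronic energy above the minimum at the reactant end of the path at ωB97X-D/def2-TZVP//B3LYP-D3(BJ)/def2-SVP in the gas phase. The blind forecast of 45.0 kcal/mol for the barrier in electronic energy above the minimum at the reactant end of the path at ωB97X-D/def2-TZVP//B3LYP-D3(BJ)/def2-SVP in the gas phase lies 13.3 kcal/mol under the calculated value.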